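In `COC(OC)c1ccc[c:6]([N+:2]#[C-:3])c1` the reacting atoms are C6, N2 and C3. C6 is a ring carbon with three neighbours: N2 and two ring carbons, each of which bears a hydrogen atom. N2 has two neighbours, C6 and C3, and carries a formal positive charge. C3 has N2 as its single neighbour and carries a formal negative charge. The reaction as drawn is `COC(OC)c1ccc[c:6]([N+:2]#[C-:3])c1>>COC(OC)c1ccc[c:6]([C:3]#[N:2])c1`. As drawn, from left to right, this step is a rearrangement of an isocyanide to a nitrile.

The ring has six carbon atoms. Two of them bear substituents, with one ring carbon between the two, and the other four bear hydrogen atoms. One substituent is the isocyano group, made up of N2 and C3. The other is a dimethoxymethyl group, whose central carbon is bonded to the ring, to one hydrogen atom and to two oxygen atoms, each of which bears a methyl group. This group stands meta to C6 and holds none of the reacting atoms. The two formal charges of the isocyano group cancel, and the molecule is neutral.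

Two bonds change. C6-N2 breaks. C6-C3 forms. The triple bond between N2 and C3 is drawn on both sides of the arrow, and the two ring bonds at C6 stay as they are. No bond of the dimethoxymethyl group changes, and no hydrogen atom changes its place. Both structures hold the same atoms, and the two molecules are isomers. In the product, C6 bears C3, C3 has C6 and N2 as its neighbours, N2 is the terminal atom of a cyano group, and neither atom carries a formal charge.

Both barriers count from the reactant at its lowest located minimum, at B3LYP-D3(BJ)/def2-SVP, with geometries and harmonic frequencies of that level, as an ideal gas at 298.15 K and 1 atm; in this class one molecule passes through the saddle point. A Gibbs free energy of activation adds to the electronic barrier the changes in zero-point energy, thermal enthalpy and, times minus the temperature, entropy. 42.1 kcal/mol in electronic energy, 40.6 kcal/mol in free energy: a correction of -1.5 kcal/mol. 192 reactions counted for the class: a median correction of -1.5 kcal/mol, four in five between -1.9 kcal/mol and -1.3 kcal/mol; here it lies inside that range. What to try on a further reaction of the class: take off 1.5 kcal/mol, allow a margin of 0.4 kcal/mol; at least four cases in five stayed inside that. Here: 40.6 kcal/mol with the median correction, 40.6 kcal/mol by the calculation: 0.0 kcal/mol apart, inside the margin.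

How often such an estimate holds was counted on some computed cases of the class; for further cases it may hold less often.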